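`C/[N:9]=[N+:3](\C)[N-:2]C(=O)C(F)(F)F.C[Se][CH:4]=[CH2:6]`

Ring to keep in view: five atoms, C4, N9, N3, N2 and C6, in that order round the product. The step as drawn is `C/[N:9]=[N+:3](\C)[N-:2]C(=O)C(F)(F)F.C[Se][CH:4]=[CH2:6]>>C[Se][C@@H:4]1[N:9](C)[N:3](C)[N:2](C(=O)C(F)(F)F)[CH2:6]1`. As drawn, from left to right, this step is a 1,3-dipolar cycloaddition of an azimine to an alkene.

On the left stand two molecules. The azimine is an open chain of three nitrogens, N9, N3 and N2, with a double bond between N9 and N3, a positive formal charge on the middle atom N3 and a negative formal charge on N2. N9 and N3 each bear a methyl group. N2 bears a trifluoroacetyl group, attached through its carbonyl carbon. The partner is methyl vinyl selenide: C4 is the alkene carbon that carries the methylseleno group, attached through selenium, and C6 is the methylene end.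

On the right stands one molecule, a saturated ring of three nitrogens and two carbons, with no formal charge on any atom. Two bonds form. N9-C4 joins one end of the nitrogen chain to the selenium-bearing carbon. N2-C6 closes the ring, joining the acylated nitrogen to the methylene carbon. N9-N3 drops to a single bond, and C4-C6 drops to a single bond. C4 is a stereocentre in the product, drawn with one set configuration. The transition state of this step is exo, the reference group being methylseleno.

Geometries, harmonic frequencies and energies are all computed at B3LYP-D3(BJ)/def2-SVP in the gas phase; the class is one in which two molecules become one; for both reaction energies the reactant side's energy is taken off the product side's: a difference between the separate, relaxed molecules of the two sides. The correction of this step is +4.5 kcal/mol: its reaction energy is -45.2 kcal/mol in electronic energy and -40.7 kcal/mol with zero-point energy. Joining two molecules into one turns part of their free motion into vibrations; each vibration holds zero-point energy even at absolute zero, and the product side carries more of that energy. Leaving the class aside and counting all 22,029 computed steps in which two molecules become one, none larger than 28 non-hydrogen atoms, the median correction is +4.5 kcal/mol, four in five from +3.4 kcal/mol to +5.6 kcal/mol; a step of an unknown class can go by this: add 4.5 kcal/mol to its electronic reaction energy, give or take 1.1 kcal/mol. That count is mostly of cycloadditions, though, and a whole class of any kind can lie outside its margin. Counting this class alone, 232 steps give a median correction of +4.6 kcal/mol, four in five between +4.2 kcal/mol and +5.1 kcal/mol; the step told here stands inside that range. The reaction energy with zero-point energy of a further step of this class is estimated by its electronic reaction energy plus 4.6 kcal/mol, the margin being 0.5 kcal/mol (how far that range reaches from its median); the two margins come from how far the corrections scatter; the error of the level itself is in neither. On this step the rule by the count of molecules gives -40.7 kcal/mol, which is the computed value to the tenth. With the class known, -45.2 kcal/mol plus 4.6 kcal/mol comes to -40.6 kcal/mol, which leaves 0.1 kcal/mol to the computed -40.7 kcal/mol, inside the class's margin of 0.5 kcal/mol; on this step the rule by the count of molecules is the closer of the two.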